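`CC[N+:2](=[CH2:5])[O-:7].COC(=O)[C:8]#[N:9]`

The bonds at issue in this step run among C5, N2, O7, C8 and N9, the labelled atoms of `CC[N+:2](=[CH2:5])[O-:7].COC(=O)[C:8]#[N:9]>>CC[N:2]1[CH2:5][N:9]=[C:8](C(=O)OC)[O:7]1`. The step drawn here, read from left to right, is a 1,3-dipolar cycloaddition of a nitrone to a nitrile.

The nitrone `[CH2:5]=[N+:2]([O-:7])CC` contains an open chain of three atoms: C5, N2 and O7. C5 is a methylene end with two hydrogens, doubly bonded to N2. N2 carries the formal positive charge and an ethyl group. O7 is singly bonded to N2 and carries the formal negative charge. The nitrile `COC(=O)[C:8]#[N:9]` brings the triple bond N9-C8. N9 is a terminal atom with no substituent, and C8 bears the methyl ester group, attached through its carbonyl carbon.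

Two bonds form. C5-N9 joins the methylene end of the nitrone to the nitrogen of the nitrile, and O7-C8 joins the oxygen of the nitrone to the carbon of the nitrile. In the same step, C5-N2 drops to a single bond and N9-C8 drops to a double bond. N2-O7 is drawn as a single bond on both sides of the arrow. No atom leaves either molecule. In the product `CC[N:2]1[CH2:5][N:9]=[C:8](C(=O)OC)[O:7]1`, the two formal charges are gone and a five-membered ring has closed through N2, C5, N9, C8 and O7. The ethyl group stays on N2, the ester group stays on C8, and C8 now carries the one double bond of the ring, to N9.

Electronic energies in the gas phase, barriers from the separated molecules; both levels on geometries from B3LYP-D3(BJ)/def2-SVP. 5.0 kcal/mol at B3LYP-D3(BJ)/def2-SVP, 8.3 kcal/mol at ωB97M-V/def2-TZVP: this step's barrier moves by +3.3 kcal/mol between the two. Eight of ten of the 49 steps of its class computed alike show a move between +1.3 kcal/mol and +4.0 kcal/mol, with a median of +3.2 kcal/mol: this step lies inside that span. Add the class's median to a barrier at B3LYP-D3(BJ)/def2-SVP: in eight of ten or more of these steps the sum lay within 1.9 kcal/mol of the barrier at ωB97M-V/def2-TZVP; on a next step of the class allow for as much. This step's own sum, 8.2 kcal/mol, misses its barrier at ωB97M-V/def2-TZVP by 0.1 kcal/mol: within the allowance; taken as it is, the barrier at B3LYP-D3(BJ)/def2-SVP misses that at ωB97M-V/def2-TZVP by 3.3 kcal/mol; this step is itself among the 49 steps counted.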